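How close can a forecast from the structures alone come to the barrier and the transition state of this step?

Let us take that slowly. The forecaster saw the structures, the bonds that change, the level and the medium. It saw no number from the calculation. The drawn step is `COC(=O)[C:5]#[N+:6][N-:3]C.COC(=O)C[C:9]#[C:7]C>>COC(=O)C[c:9]1[c:5](C(=O)OC)[n:6][n:3](C)[c:7]1C`.

The step drawn here, read from left to right, is a 1,3-dipolar cycloaddition of a nitrile imine to an alkyne.

Partner A is `C[N-:3][N+:6]#[C:5]C(=O)OC`, which bears N3, C5 and N6, and partner B is `C[C:7]#[C:9]CC(=O)OC`, which bears C7 and C9.

Now read the drawing atom by atom. In partner A, C5 carries an ester group and is triply bonded to N6, which bears a formal plus charge. N6 is joined to N3, which bears a formal minus charge and a methyl group. In partner B, C9 and C7 are joined by a triple bond. C7 carries a methyl group, and C9 carries a methylene end that leads to a second ester group. In the product C5-C9 is a new bond and N3-C7 is a new bond, and C9, C5, N6, N3 and C7 make up a five-membered ring. Every group stays where it was: the ester on C5, the methyl on N3, the methyl on C7 and the methylene end on C9.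

That was all the forecaster had to go on, and its reasoning comes next. The forecaster reasoned that C5 would be the more electrophilic end of the dipole. It expected the methyl group on C7 to make N3-C7 the harder bond to close. It expected a shorter distance for C5-C9 than for N3-C7 at the transition state. The forecaster reasoned that a substituent on each alkyne carbon should push the barrier up somewhat. It thought the internal alkyne would be less polarized than a terminal one, and that this should keep the barrier up as well. It guessed a figure for the barrier above the complex of the two partners, with zero-point energy included. The forecaster reasoned that a strongly exothermic step with forming bonds still long should have an early transition state.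

Let us now go through the calculation one item at a time, beginning with the carbon end of the new ring. The optimised saddle point has a C5-C9 distance of 2.33 Å at the transition state, set beside a C5-C9 distance of 1.43 Å at the product end of the path.

The blind forecast of 2.22 Å for C5-C9 at the transition state is 0.11 Å shorter than the calculated value and counts as a hit.

Turn now to the nitrogen end of the ring. There the calculation finds an N3-C7 distance of 2.48 Å, set beside an N3-C7 distance of 1.37 Å at the product end of the path.

The blind forecast of 2.52 Å for N3-C7 at the transition state is 0.04 Å longer than the calculated value and counts as a hit.

Distances are one measure, and bond orders are another. By bond order is meant the Wiberg bond order in the IAO basis, by charge the IAO charge, at B3LYP-D3(BJ)/def2-SVP. At the saddle point the two new bonds carry a C5-C9 bond order of 0.22 at the transition state and an N3-C7 bond order of 0.17. Inside the partners the optimised structure has an N6-N3 bond order of 1.50, a C5-N6 bond order of 2.03 and a C9-C7 bond order of 2.57. What do these values come to as progress along the path? C5-C9 stands at 17% of its change in bond order, and N3-C7 stands at 14% of its change in bond order. C5-C9 and N3-C7 are about equally far along at the transition state, with a synchronicity of 0.89 at the transition state. The path has a single stage. The two forming bonds have made 15% of their change in bond order on average at the transition state.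

The blind forecast that the transition state would be early holds: the transition state is early.

That leaves the energies, and here a convention is needed. Unless something else is named, an energy here is an electronic energy with zero-point energy at ωB97M-V/def2-TZVP on geometries from B3LYP-D3(BJ)/def2-SVP in the gas phase and a barrier is counted from the complex of the two partners. Begin with the two ends of the step. Across the whole path the calculation has a -104.8 kcal/mol reaction energy between the minima at the two ends of the path, in electronic energy with zero-point energy at ωB97M-V/def2-TZVP//B3LYP-D3(BJ)/def2-SVP in the gas phase.

Next, look at the frontier orbitals of the partners. Partner A has the HOMO of partner A at -6.5 eV at B3LYP-D3(BJ)/def2-SVP and the LUMO of partner A at -1.3 eV at B3LYP-D3(BJ)/def2-SVP. Partner B has the HOMO of partner B at -6.9 eV at B3LYP-D3(BJ)/def2-SVP and the LUMO of partner B at 0.2 eV at B3LYP-D3(BJ)/def2-SVP. Pairing the filled orbital of one partner with the empty orbital of the other, the gap from the HOMO of partner A to the LUMO of partner B at B3LYP-D3(BJ)/def2-SVP, 6.8 eV, is larger than the gap from the HOMO of partner B to the LUMO of partner A at B3LYP-D3(BJ)/def2-SVP, 5.7 eV.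

The climb can also be split by partner. The electronic distortion energy of partner A at B3LYP-D3(BJ)/def2-SVP in the gas phase, 12.1 kcal/mol, is larger than that of partner B, 7.9 kcal/mol. Against these two costs stands an electronic interaction energy of -16.6 kcal/mol between the two distorted partners at the transition state at B3LYP-D3(BJ)/def2-SVP in the gas phase.

Last comes the height of the saddle point above the complex. On the geometries optimised at B3LYP-D3(BJ)/def2-SVP, the saddle point's and those of the minima on both sides, the barrier in electronic energy with zero-point energy above the complex of the two partners in the gas phase comes to 14.5 kcal/mol at B3LYP-D3(BJ)/def2-SVP, 16.5 kcal/mol at M06-2X/6-311+G(d,p), 14.4 kcal/mol at PBE0-D3(BJ)/def2-TZVP, 18.1 kcal/mol at ωB97X-D/def2-TZVP and 16.1 kcal/mol at ωB97M-V/def2-TZVP.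

The blind forecast of 10.5 kcal/mol for the barrier in electronic energy with zero-point energy above the complex of the two partners at ωB97M-V/def2-TZVP//B3LYP-D3(BJ)/def2-SVP in the gas phase lies 5.6 kcal/mol under the calculated value.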